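How high is the barrier of the step `n1(C[C:2]#[CH:3])c(oc2c1cc(Cl)cc2)=O.[N+:8](=[N-:4])=[N:7]C1CCCCC1>>c1c2c(ccc1Cl)oc(n2C[c:2]1[n:7](C2CCCCC2)[n:8][n:4][cH:3]1)=O`, and how long are C3-N4 and C2-N7 at the saddle point?

The forecaster thought that the new bonds would form in one step with no metal involved, and that a triazole ring would close. In kind, the step is a cycloaddition of an azide to a terminal alkyne that gives the 1,5-triazole. The forecaster saw the structures, the bonds that change, the method and what was asked, and no number.

In the substrate, C2 bears the methylene linked to the ring nitrogen and C3 bears hydrogen. In the cyclohexyl azide, N7 bears the cyclohexyl group and N4 is the terminal nitrogen. In the product, C2, C3, N4, N8 and N7 make up the triazole ring, with C3-N4 and C2-N7 as the new bonds.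

The forecaster reasoned that the methylene insulated the alkyne from the ring. It judged the pull of the heterocycle to be a mild inductive one. The forecaster expected a typical barrier for an unactivated alkyne. It expected the main cost to be the bending of the azide and the alkyne away from linearity. It thought that little would be repaid at the transition state, because the stabilisation of the new ring would develop only late. The forecaster argued that dispersion and dipolar contact would bind the azide to the flat, polar heterocycle. It expected this binding to add to the barrier. The branched cyclohexyl group next to the substituted alkyne carbon should add a small penalty as well.

For the lengths, the forecaster expected C3-N4 to be the shorter new bond at the saddle point, because N4 was unhindered and C3 bore only hydrogen. It pictured the azide terminus as the electrophilic site towards the alkyne. The forecaster reasoned that C2-N7 joined two substituted atoms. It expected the cyclohexyl group and the methylene to hold that bond back.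

A neural network potential named OrbMol v2 yielded the energies and structures. The potential stands in for ωB97M-V with def2-TZVPD. A small network taught on related steps at the potential's target DFT level corrected both geometries and energies. Gas-phase electronic energy is meant, measured from the partners' complex.

Between the two sides of the step lies a -67.9 kcal/mol reaction energy between the path's two minima. The climb to the saddle point comes out as a barrier of 24.5 kcal/mol, and the blind forecast of 24.0 kcal/mol for the barrier lies 0.5 kcal/mol under the calculated value. A single arrangement and conformer of the partners was followed, and a lower one is not ruled out.

Now the bonds. Wiberg bond orders and charges were computed with GFN2-xTB. The optimised saddle point shows a C3-C2 bond order of 2.58 at the transition state, an N7-N8 bond order of 1.47 and an N8-N4 bond order of 2.08. For the new bonds it has a C3-N4 bond order of 0.28 and a C2-N7 bond order of 0.25.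

The product side shows a C3-N4 length of 1.35 Å at the product end and C2-N7 at 1.35 Å at the path's end.

At the transition state the calculation finds C3-N4 of length 2.14 Å at the saddle, and the guess of 2.01 Å for C3-N4 is 0.13 Å shorter than the calculated value. The other new bond stands at C2-N7 at 2.12 Å in the transition structure, and the forecast of 2.25 Å for C2-N7 is 0.13 Å longer than the calculated value.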